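Let us put the step on the board: `O=[S@@:2]1[CH2:1][CH:3]=[CH:8][C@@H:6](C2CC2)[O:7]1>>O=[S:2]=[O:7].C1CC1/[CH:6]=[CH:8]\[CH:3]=[CH2:1]`. On the left we have a single six-membered ring. C6 carries the cyclopropyl group and is bonded to O7. C1 is a methylene end bonded to S2, and S2 carries a second oxygen outside the ring. C3 and C8 hold the double bond of the ring, between the methylene end and the carbon with the cyclopropyl group. On the right stand two molecules, and the chain C1, C3, C8, C6 is now a diene with the cyclopropyl group at C6.

Two bonds break, C1-S2 and C6-O7. C1-C3 and C8-C6 each rise to a double bond, C3-C8 drops to a single bond, and O7-S2 rises to a double bond. As drawn, from left to right, this step is a retro-hetero-Diels-Alder loss of sulfur dioxide from a sultine to a diene.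

Now we can ask what we mean when we say "the barrier" of this step. How high is it? From which point do we count it? What happens to the number when we keep the geometries and change the level? And what happens when we surround the molecule with a continuum?

We need a convention at this point: the level is ωB97M-V/def2-TZVP//B3LYP-D3(BJ)/def2-SVP in the gas phase and the energies are given in electronic energy, unless something else is named; a barrier is counted from the reactant at its lowest located minimum. The transition state computed for this step is the endo one. For our saddle point the calculation arrives at a barrier in electronic energy above the reactant at its lowest located minimum at ωB97M-V/def2-TZVP//B3LYP-D3(BJ)/def2-SVP in the gas phase that comes to 27.7 kcal/mol.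

From where do we count? The left side is a single molecule, and the minimum at the reactant end of the path is a starting point of its own. Here we have a barrier in electronic energy above the minimum at the reactant end of the path at ωB97M-V/def2-TZVP//B3LYP-D3(BJ)/def2-SVP in the gas phase that comes to 27.7 kcal/mol.

Next we leave the structures alone and change the level. Keeping the structures of the saddle point and of the minima on both sides as B3LYP-D3(BJ)/def2-SVP gave them, the barrier in electronic energy above the reactant at its lowest located minimum in the gas phase is 22.3 kcal/mol at B3LYP-D3(BJ)/def2-SVP, 22.4 kcal/mol at B3LYP/6-31G(d), 27.9 kcal/mol at M06-2X/def2-TZVP, 26.3 kcal/mol at ωB97X-D/def2-TZVP and 27.7 kcal/mol at ωB97M-V/def2-TZVP.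

Let us write the shifts against the geometry's own level on the board, one at a time. We begin with the double-zeta pair: going from B3LYP-D3(BJ)/def2-SVP to B3LYP/6-31G(d)//B3LYP-D3(BJ)/def2-SVP, in electronic energy in the gas phase, moves the barrier, counted from the reactant at its lowest located minimum, by 0.1 kcal/mol, which counts as about the same (this shift includes the effect of dropping the dispersion correction). The next line on the board is this: going from B3LYP-D3(BJ)/def2-SVP to M06-2X/def2-TZVP//B3LYP-D3(BJ)/def2-SVP, in electronic energy in the gas phase, raises the barrier, counted from the reactant at its lowest located minimum, by 5.6 kcal/mol. Beneath it we write another: going from B3LYP-D3(BJ)/def2-SVP to ωB97X-D/def2-TZVP//B3LYP-D3(BJ)/def2-SVP, in electronic energy in the gas phase, raises the barrier, counted from the reactant at its lowest located minimum, by 4.0 kcal/mol.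

The medium comes last, with two continuum models for each of two solvents. We start with one solvent: going from the gas phase to a conductor-like polarizable continuum model of toluene at B3LYP-D3(BJ)/def2-SVP, in electronic energy, moves the barrier, counted from the reactant at its lowest located minimum, by 0.3 kcal/mol, which counts as about the same. Its second model goes beside it: going from the gas phase to the SMD (solvation model based on density) continuum model of toluene at B3LYP-D3(BJ)/def2-SVP, in electronic energy, moves the barrier, counted from the reactant at its lowest located minimum, by 0.1 kcal/mol, which counts as about the same. Then we turn to the other solvent: going from the gas phase to a conductor-like polarizable continuum model of acetonitrile at B3LYP-D3(BJ)/def2-SVP, in electronic energy, moves the barrier, counted from the reactant at its lowest located minimum, by 0.6 kcal/mol, which counts as about the same. Its second model completes the column: going from the gas phase to the SMD (solvation model based on density) continuum model of acetonitrile at B3LYP-D3(BJ)/def2-SVP, in electronic energy, moves the barrier, counted from the reactant at its lowest located minimum, by 0.5 kcal/mol, which counts as about the same.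

Where does the step lead, once the ring has come apart? The path has a 9.0 kcal/mol reaction energy in electronic energy between the minima at the two ends of the path at B3LYP-D3(BJ)/def2-SVP in the gas phase. The step has an 8.0 kcal/mol reaction energy in electronic energy between the minima at the two ends of the path at ωB97M-V/def2-TZVP//B3LYP-D3(BJ)/def2-SVP in the gas phase.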